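On seeing `CC(=O)O[C:2]([CH:5]=[CH2:6])=[CH2:7].CO/[CH:3]=[CH:9]/C#N>>CO[C@@H:3]1[CH2:7][C:2](OC(C)=O)=[CH:5][CH2:6][C@H:9]1C#N`, the forecaster reasoned that the ester oxygen on C2 would push electron density into the diene and most strongly toward the neighbouring terminus C7. As drawn, from left to right, this step is a Diels-Alder reaction. Partner A is `[CH2:6]=[CH:5][C:2](=[CH2:7])OC(C)=O`, which bears C2, C5, C6 and C7, and partner B is `CO/[CH:3]=[CH:9]/C#N`, which bears C3 and C9. Read from the labels, C2 carries the ester group and stands between C5 and C7, while C6 and C7 are the two methylene ends of the diene. C3 carries the methoxy group and C9 the cyano group, and these two carbons share the double bond of partner B. The bonds to be made are C6-C9 and C7-C3, and with them a six-membered ring closes through C2, C3, C5, C6, C7 and C9. In the drawn product C5-C2 is a double bond, while C6-C5, C2-C7 and C9-C3 are single bonds. The ester group stays on C2, so the ring double bond carries it. The acetyl part of the ester group, the methyl of the methoxy group and the cyano group all lie outside the ring. Neither partner loses an atom, so the product holds every atom of both.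

The forecaster reasoned that the cyano group on C9 would withdraw electrons and leave the remote carbon C3 as the more electrophilic site. The forecaster argued that the methoxy group on C3 would push some density back and blunt the reactivity of the alkene. The matched pairing should then be C7 with C3. That bond should be the shorter of the two at the saddle point, and C6-C9 should stay the longer one. The forecaster judged that the two opposing groups would weaken the activation of partner B. It concluded that the barrier should lie below that of an unactivated pair and should still not be very low. The forecaster pictured two strong sigma bonds forming at the expense of two pi bonds. Such a strongly downhill step should have an early saddle point. From this reasoning the forecaster guessed a length for each new bond and a height for the barrier.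

The calculation locates an endo transition state, named by the cyano group, in which the reacting atoms form a ring of six atoms. Of the two new bonds, the one to the cyano-bearing carbon comes as C6-C9 at 2.23 Å at the transition state. The forecast of 2.42 Å for C6-C9 proved 0.19 Å too long. The bond to the methoxy-bearing carbon comes as C7-C3 at 2.22 Å. The forecast of 2.12 Å for C7-C3 proved 0.10 Å too short, which counts as a hit. The ring of the product then holds C6-C9 at 1.54 Å at the product end of the path and C7-C3 at 1.53 Å.

The bond orders are of Wiberg's kind, in the IAO basis and the charges are IAO charges, at B3LYP-D3(BJ)/def2-SVP. How far have the bonds changed at the saddle point? The forming pair shows C6-C9 with a bond order of 0.36 at the transition state and C7-C3 with a bond order of 0.37. The diene frame carries C5-C2 with a bond order of 1.35, C6-C5 with a bond order of 1.48 and C2-C7 with a bond order of 1.46. Partner B keeps C9-C3 with a bond order of 1.35. C6-C9 has covered 37% of the way to its product bond order, and C7-C3 has covered 38% of the way to its product bond order. On average the two forming bonds stand at 37% of their change in bond order. The blind forecast that the transition state would be early holds: the saddle point is early. Along the path the bonds change in one stage, and the saddle point has a synchronicity of 0.99 at the transition state. Along the path C7-C3 and C6-C9 change together.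

How much charge crosses between the partners? The structure holds a net charge of 0.01 e on partner A at the transition state and a net charge of -0.01 e on partner B at the transition state. For the separate partners, the frontier orbitals are spaced by a gap of 5.4 eV from the HOMO of partner A to the LUMO of partner B at B3LYP-D3(BJ)/def2-SVP, and the opposite pairing has a gap of 5.6 eV from the HOMO of partner B to the LUMO of partner A at B3LYP-D3(BJ)/def2-SVP.

The remaining question is the energy of the step. Energies are given in electronic energy at PBE0-D3(BJ)/def2-SVP//B3LYP-D3(BJ)/def2-SVP in the gas phase and a barrier is counted from the separated molecules, unless something else is named. The step as a whole comes with a reaction energy of -48.8 kcal/mol at PBE0-D3(BJ)/def2-SVP//B3LYP-D3(BJ)/def2-SVP in the gas phase, in electronic energy, between the separate, relaxed molecules of the two sides. Reshaping the partners has its price: the electronic distortion energy of partner B at B3LYP-D3(BJ)/def2-SVP in the gas phase, 14.4 kcal/mol, is smaller than that of partner A, 22.7 kcal/mol. The 22.7 kcal/mol of electronic energy to distort partner A, the 14.4 kcal/mol of electronic energy to distort partner B and the electronic interaction energy of -20.5 kcal/mol between them add up to the barrier of 16.6 kcal/mol in electronic energy above the separated molecules at B3LYP-D3(BJ)/def2-SVP in the gas phase. The climb to the saddle point comes out as a 15.1 kcal/mol barrier at PBE0-D3(BJ)/def2-SVP//B3LYP-D3(BJ)/def2-SVP in the gas phase, in electronic energy, above the separated molecules. The blind forecast of 17.0 kcal/mol for the barrier in electronic energy above the separated molecules at PBE0-D3(BJ)/def2-SVP//B3LYP-D3(BJ)/def2-SVP in the gas phase proved 1.9 kcal/mol too high, which counts as a hit. With the geometries unchanged, a better level, ωB97M-V/def2-TZVP, gives this step a barrier of 22.2 kcal/mol and a reaction energy of -43.2 kcal/mol.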